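Bonds in `O=[N+]([O-])c1cc(-c2ccnn2C)[c:2]c(c1O)OC[CH:4]=[CH2:1]>>[O-][N+](=O)c1c(O)c2[c:2]([C@@H:4](CO2)[CH2:1])c(c1)-c1n(C)ncc1`: C4-C2 has to form, and as drawn nothing breaks. C1-C4, the double bond of the allyl group in the reactant, falls to a single bond in the product. The change drawn is a closure of a five-membered ring by an aryl radical on an allyl group.

Now the neighbours of the reacting atoms. C2 is the ring carbon with the open valence, drawn with no hydrogen on it. One of its ring neighbours carries the allyloxy oxygen and the other carries the methylpyrazole ring; the nitro group stands para to C2 and the hydroxyl group meta to it. C4 is the inner alkene carbon, bonded to C1 and to the methylene group next to the oxygen. C1 is the terminal methylene carbon, and in the product it sits outside the new ring and carries the unpaired electron.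

Open questions for later me: how close are C4 and C2 in the transition structure? How far has C1-C4 stretched there? How high is the climb, and where does the step finish?

The transition state has C4-C2 of length 2.37 Å in the transition structure, and the product shows C4-C2 of length 1.52 Å in the path's last minimum. For C1-C4, the three structures give C1-C4 at 1.32 Å at the start of the path, a C1-C4 distance of 1.34 Å in the transition structure and a C1-C4 distance of 1.49 Å at the path's end.

Now the energies. Convention for everything below: barriers start from the reactant-side minimum, in gas-phase electronic energy. The source of both geometries and energies is OrbMol v2 (a neural network potential). The climb to the transition state comes out as a 2.3 kcal/mol barrier. And the step as a whole carries a -35.2 kcal/mol reaction energy, from the first minimum to the last. The path started from one initial conformer. The potential imitates ωB97M-V/def2-TZVPD.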